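`N#C[C:7]1=[C:5](C#N)[C@@:4]2(C3CC3)[CH:8]=[CH:2][C@@H:10]1[CH2:11][CH2:6]2`

Bonds to break: C4-C6 and C10-C11, both in `N#C[C:7]1=[C:5](C#N)[C@@:4]2(C3CC3)[CH:8]=[CH:2][C@@H:10]1[CH2:11][CH2:6]2>>N#C[c:7]1[c:5](C#N)[c:4](C2CC2)[cH:8][cH:2][cH:10]1.[CH2:11]=[CH2:6]`.

As drawn, from left to right, this step is a retro-Diels-Alder loss of an alkene from a bicyclooctadiene to an arene.

Bonds to make: no atom pair is newly joined, as every bonded pair on the right is already bonded on the left. Left side, one molecule: a bicyclic skeleton with C4 and C10 as bridgeheads and three two-carbon bridges between them. In one bridge, C5 and C7 share a double bond and each carries a cyano group. In the second, C8 and C2 share a double bond and each carries a hydrogen. The third is C6 and C11, two methylene carbons joined by a single bond. C4 is bonded to C5, C8 and C6, and its remaining substituent is a cyclopropyl group. C10 is bonded to C7, C2 and C11, and its remaining substituent is a hydrogen.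

Right side, two molecules. One is ethene, made of C6 and C11, where C11-C6 rises to a double bond. The other is a benzene ring bearing two neighbouring cyano groups, with a cyclopropyl group on the carbon next to them. Its six ring atoms, in sequence, are C4, C5, C7, C10, C2 and C8. These same six atoms already form a six-membered ring on the left, where C5-C7 and C2-C8 are drawn double and C4-C5, C4-C8, C7-C10 and C10-C2 are drawn single. On the right, those six bonds are the bonds of the arene ring.

The comparison is of electronic energies in the gas phase; reaction energies are differences between the separate, relaxed molecules of the two sides; both levels are run on one set of geometries, from B3LYP-D3(BJ)/def2-SVP.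

At B3LYP/def2-SVP this step's reaction energy is -8.6 kcal/mol; at B3LYP-D3(BJ)/def2-SVP it is 0.2 kcal/mol: the reaction energy shifts by +8.8 kcal/mol; the two levels give the reaction energy opposite signs.

Within the class, over 149 counted steps, the median shift is +8.0 kcal/mol and eight of ten fall between +7.2 kcal/mol and +9.4 kcal/mol; this step, one of those counted, lies inside that span.

Given a further step of the class, its reaction energy at B3LYP/def2-SVP plus 8.0 kcal/mol stands for the one at B3LYP-D3(BJ)/def2-SVP, usually to within 1.4 kcal/mol, that span's farthest reach from its median; the margin tells how well the one level can stand in for the other in this class, not how accurate either is.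

For this step the rule yields -8.6 kcal/mol plus 8.0 kcal/mol, that is -0.6 kcal/mol, against 0.2 kcal/mol at B3LYP-D3(BJ)/def2-SVP, a gap of 0.8 kcal/mol, inside the margin.

How often such an estimate holds was counted on some computed cases of the class; for further cases it may hold less often.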